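Let's begin with the groups on the reacting atoms in `CC(=O)[C:9]#[N+:3][O-:5].CO[CH:6]=[CH2:8]>>CO[C@H:6]1[O:5][N:3]=[C:9](C(C)=O)[CH2:8]1`. What do you see on the left? In the nitrile oxide, C9 carries an acetyl group, whose carbonyl carbon is bonded directly to it, and a triple bond joins C9 to N3. N3 bears a formal plus charge and is bonded to O5, which bears a formal minus charge. And the other partner? It is a vinyl ether: a double bond joins C6 to C8, C6 carries a methoxy group through its oxygen and one hydrogen, and C8 is a methylene end with two hydrogens.

Now read the right-hand side. Which atoms have found each other? Two bonds form in the same step. C9-C8 forms between the carbon bearing the acetyl group and the methylene end, and O5-C6 forms between the oxygen and the carbon bearing the methoxy group. No bond breaks, and you can see that no hydrogen moves. What becomes of the multiple bonds? C9-N3 drops to a double bond, and C8-C6 drops to a single bond. N3 and O5 carry no formal charge in the product. Follow the product around and you pass C6, O5, N3, C9 and C8, then return to C6, so the product holds a ring of five atoms. The methoxy group and O5 share C6 as drawn, while the acetyl group stays on C9, next to the methylene carbon. Does either group change a bond of its own? Neither does. At the saddle point, the reacting atoms form a ring of five atoms.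

How high is that pass? Energies are electronic, at B3LYP-D3(BJ)/def2-SVP; the barrier is counted from the complex of the two partners; each number in a solvent rests on single points at the gas-phase geometries and is set against the gas phase; 0.5 kcal/mol or less counts as about the same. For this step the calculation gives a barrier of 9.2 kcal/mol in the gas phase. The conductor-like model lowers the barrier by 0.5 kcal/mol in acetonitrile and lowers it by 0.3 kcal/mol in toluene: both count as about the same as in the gas phase. SMD lowers the barrier by 0.5 kcal/mol in acetonitrile and lowers it by 0.1 kcal/mol in toluene: both count as about the same as in the gas phase. Which of the two continuum models is used, the conductor-like one or SMD, moves the barrier by no more than 0.5 kcal/mol for either solvent. Charges are IAO charges. The labelled atoms are C9, the carbon bearing the acetyl group, N3 and O5 next to it, and C6 and C8 of the vinyl ether's double bond; at them C9-C8 forms, O5-C6 forms, C9-N3 drops to a double bond and C8-C6 drops to a single bond. The labelled atoms bear 0.11 e less charge, whatever its sign, at the transition state than at the reactant end of the path. Take 100 steps computed alike whose labelled atoms bear over 0.10 e less charge, signs aside, at the transition state: acetonitrile in the conductor-like model lowers the barrier in 31 of them, leaves it about the same in 36 and raises it in 33; this step is among the 36 with about the same barrier; in SMD acetonitrile leaves this step's barrier about the same.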